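Notes to self, starting with who sits where. On the azide `CS(=O)(=O)[N:1]=[N+:6]=[N-:3]`, N1 carries the methylsulfonyl group, N6 is the middle nitrogen with the formal plus charge, and N3 is the terminal nitrogen with the formal minus charge. On the alkene `CNC(=O)[CH:7]=[CH2:4]`, C7 carries the methylamide group and C4 is the methylene end. The whole step as drawn: `CS(=O)(=O)[N:1]=[N+:6]=[N-:3].CNC(=O)[CH:7]=[CH2:4]>>CNC(=O)[C@H:7]1[N:3]=[N:6][N:1](S(C)(=O)=O)[CH2:4]1`. N1-C4 forms and N3-C7 forms, so the sulfonyl-bearing nitrogen ends up on the methylene carbon and the terminal nitrogen on the carbon that holds the amide. The product has a five-membered ring of C7, N3, N6, N1 and C4, and C4-C7 and N1-N6 each drop to a single bond.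

The step drawn here, read from left to right, is a 1,3-dipolar cycloaddition of an azide to an alkene.

The saddle point and the minima on both sides were optimised at B3LYP-D3(BJ)/def2-SVP, and every other level here is a single point on those geometries. In the calculation the reacting atoms at the saddle point form a ring of five atoms, and the carbonyl group on C7 is s-cis: its oxygen is on the same side of its bond to C7 as the double bond C4-C7.

How high is the barrier, what is the reaction energy, and how far do these numbers differ from level to level?

Energies are given in electronic energy at B3LYP-D3(BJ)/def2-SVP in the gas phase and a barrier is counted from the separated molecules, unless something else is named. The geometry's own level gives a barrier that comes to 6.8 kcal/mol above the separated molecules, in electronic energy at B3LYP-D3(BJ)/def2-SVP in the gas phase. Beside it stands a reaction energy that comes to -29.2 kcal/mol between the separate, relaxed molecules of the two sides, in electronic energy at B3LYP-D3(BJ)/def2-SVP in the gas phase.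

Next comes B3LYP/def2-SVP, the geometry's own level minus its dispersion term. The calculation arrives at a barrier that comes to 15.5 kcal/mol above the separated molecules, in electronic energy at B3LYP/def2-SVP//B3LYP-D3(BJ)/def2-SVP in the gas phase. The two sides are separated by a reaction energy that comes to -22.4 kcal/mol between the separate, relaxed molecules of the two sides, in electronic energy at B3LYP/def2-SVP//B3LYP-D3(BJ)/def2-SVP in the gas phase. At B3LYP-D3(BJ)/def2-SVP, in electronic energy, the D3(BJ) dispersion term lowers the barrier, counted from the separated molecules, by 8.7 kcal/mol.

Staying with this basis set, the next name is PBE0-D3(BJ)/def2-SVP. On those geometries it gives a barrier that comes to 6.9 kcal/mol above the separated molecules, in electronic energy at PBE0-D3(BJ)/def2-SVP//B3LYP-D3(BJ)/def2-SVP in the gas phase. With it goes a reaction energy that comes to -37.2 kcal/mol between the separate, relaxed molecules of the two sides, in electronic energy at PBE0-D3(BJ)/def2-SVP//B3LYP-D3(BJ)/def2-SVP in the gas phase. In electronic energy in the gas phase, the change from B3LYP-D3(BJ)/def2-SVP to PBE0-D3(BJ)/def2-SVP//B3LYP-D3(BJ)/def2-SVP moves the barrier, counted from the separated molecules, by 0.1 kcal/mol: the two values count as about the same.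

Two levels remain, both on a different basis set. Take M06-2X/6-311+G(d,p) now. The step shows a barrier that comes to 12.2 kcal/mol above the separated molecules, in electronic energy at M06-2X/6-311+G(d,p)//B3LYP-D3(BJ)/def2-SVP in the gas phase. Its companion number is a reaction energy that comes to -32.5 kcal/mol between the separate, relaxed molecules of the two sides, in electronic energy at M06-2X/6-311+G(d,p)//B3LYP-D3(BJ)/def2-SVP in the gas phase. In electronic energy in the gas phase, the change from B3LYP-D3(BJ)/def2-SVP to M06-2X/6-311+G(d,p)//B3LYP-D3(BJ)/def2-SVP raises the barrier, counted from the separated molecules, by 5.4 kcal/mol.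

That leaves ωB97X-D/6-311+G(d,p). On the same geometries it yields a barrier that comes to 12.7 kcal/mol above the separated molecules, in electronic energy at ωB97X-D/6-311+G(d,p)//B3LYP-D3(BJ)/def2-SVP in the gas phase. Alongside it comes a reaction energy that comes to -32.4 kcal/mol between the separate, relaxed molecules of the two sides, in electronic energy at ωB97X-D/6-311+G(d,p)//B3LYP-D3(BJ)/def2-SVP in the gas phase. In electronic energy in the gas phase, the change from B3LYP-D3(BJ)/def2-SVP to ωB97X-D/6-311+G(d,p)//B3LYP-D3(BJ)/def2-SVP raises the barrier, counted from the separated molecules, by 5.9 kcal/mol.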